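`c1c(/C=N/NC(c2[c:3]([nH:2]nc2)[NH:5][C:7]([CH3:1])=[O:6])=O)cccc1`

The bond C7-N5 is the part that moves in this molecule: `c1c(/C=N/NC(c2[c:3]([nH:2]nc2)[NH:5][C:7]([CH3:1])=[O:6])=O)cccc1`. What happens here is a rotation around the carbon-nitrogen bond in an N-aryl amide. On the carbon side of that bond stand the carbonyl oxygen O6 and the methyl carbon C1; on the nitrogen side stand H5 and the ring carbon C3. C3 belongs to a pyrazole ring, in which its neighbour N2 carries H2, while the ring carbon on its other side bears a carbonyl group leading into a hydrazone chain that ends in a phenyl ring. No bond forms or breaks along the path, and the start and the end are drawn alike. The turning unit is the acetyl group, made up of C7, O6 and the methyl group on C1, and it swings round the bond while the ring stays attached to N5. Behind the geometries and energies stands the neural network potential OrbMol v2. The drawing fixes the connections and leaves the shape open. Which atom faces O6 at each end of the motion? How far do the torsions about the moving bond travel? Does the bond itself stretch on the way up? Do the three bonds at N5 stay in one plane, or does the nitrogen fold at the top? Does the pyrazole ring keep its place relative to the amide unit, or does it turn about N5-C3? What becomes of the contact between H2 and O6? Does the bond to the methyl group take part? What does the passage cost in energy, in each direction? The side of O6 is held by C3 at the outset and by H5 at the finish. The dihedral angle O6-C7-N5-C3 is about 0° at the outset, -72° at the top and about 175° at the finish, and the torsion O6-C7-N5-H5 passes from about 180° through 64° at the top to about 5°. At the top both groups on N5 lean toward O6, one on each face of the carbonyl plane. At the top C7-N5 measures 1.45 Å; it is 1.37 Å at the outset and 1.38 Å at the finish. The sum of the three bond angles at N5 goes from 360° at the outset to about 345° at the top and to 359° at the finish. The twist about N5-C3 (zero when flat) goes from about 0° at the outset to about 25° at the top and to about 20° at the finish. At the top the contact H2···O6 is 3.2 Å; it is 2.1 Å at the outset and 4.3 Å at the finish. The potential approximates ωB97M-V with def2-TZVPD. At the top C7-C1 comes to 1.50 Å; it is 1.50 Å at the outset and 1.51 Å at the finish. Counting starts at the starting minimum, with gas-phase electronic energy. Passage over the top takes a 22.1 kcal/mol barrier. The path was traced from one starting conformer. Counted from the start, the final form is 9.8 kcal/mol higher, leaving 12.3 kcal/mol for the reverse step. Just one of the two paths over the top was computed.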